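The question is which bonds change in the step `N#CC[N:8]=[N+:3]=[N-:1].C[C:7](C)=[CH2:5]>>C[C:7]1(C)[N:1]=[N:3][N:8](CC#N)[CH2:5]1`, and what barrier the calculation gives for it. The azide `N#CC[N:8]=[N+:3]=[N-:1]` carries a cyanomethyl group on N8: a methylene carbon sits next to that reacting nitrogen, and the cyano group stands on that methylene carbon. The remaining two nitrogens of the azide carry no substituent; N3 is the central atom, with the formal positive charge, and N1 is the terminal atom, with the formal negative charge. The alkene `[CH2:5]=[C:7](C)C` has two hydrogens on C5, its methylene end, and two methyl groups on C7. As drawn, from left to right, this step is a 1,3-dipolar cycloaddition of an azide to an alkene.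

Two new bonds join the two molecules. N8-C5 forms between the substituted nitrogen of the azide and the methylene end of the alkene, and N1-C7 forms between the terminal nitrogen and the carbon with the two methyl groups. N8-N3 drops to a single bond, and C5-C7 drops to a single bond. N3-N1 is drawn as a double bond on both sides of the arrow. The cyano group and the methyl groups are also drawn the same on both sides. The product `C[C:7]1(C)[CH2:5][N:8](CC#N)[N:3]=[N:1]1` holds a new five-membered ring of three nitrogens and two carbons, and it carries zero formal charge on every atom of that ring. In this ring N8 now bears C5 as well as the cyanomethyl group, and C7 now bears N1 as well as its two methyl groups.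

The geometries come from B3LYP-D3(BJ)/def2-SVP; the barriers, electronic energies in the gas phase, count from the separated molecules. This step's barrier is 21.7 kcal/mol at M06-2X/def2-TZVP and 19.4 kcal/mol at ωB97M-V/def2-TZVP: it moves by -2.3 kcal/mol. Among the 443 steps of its class computed alike the median move is -2.4 kcal/mol; between -2.7 kcal/mol and -1.9 kcal/mol lie eight of ten: this step lies inside that span. Add the class's median to a barrier at M06-2X/def2-TZVP: in eight of ten or more of these steps the sum lay within 0.5 kcal/mol of the barrier at ωB97M-V/def2-TZVP; on a next step of the class allow for as much. For this step the sum is 19.3 kcal/mol and the barrier at ωB97M-V/def2-TZVP 19.4 kcal/mol: 0.1 kcal/mol apart, within the allowance.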